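What sits at the reacting atoms, read straight off the drawing: `[CH:7]#[N+:4][NH-:6].c1ccc([C:1]#[CH:3])nc1>>c1ccc(-[c:1]2[nH:6][n:4][cH:7][cH:3]2)nc1`. On the left stands a chain of three atoms, C7, N4 and N6, and its two ends carry nothing but hydrogen: one on C7, one on N6. N4 in the middle bears nothing beyond its two neighbours. Formal charges as drawn: plus on N4, minus on N6. The other partner is a terminal alkyne. C3 is its bare end, with one hydrogen. C1 is the inner alkyne carbon, and it holds the one group in this step other than hydrogen: a pyridine ring. That ring is joined to C1 through the ring carbon right next to the ring nitrogen, so the ring nitrogen stands two bonds away from C1 and three from C3. The remaining four ring carbons each carry a hydrogen.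

The step drawn here, read from left to right, is a 1,3-dipolar cycloaddition of a nitrile imine to an alkyne.

Now the bonds, label by label. Two bonds form: C7-C3 and N6-C1. The carbon end of the chain, C7, joins the bare alkyne end C3. The nitrogen end, N6, joins C1, the carbon that holds the pyridine ring. Nothing breaks outright in the drawing. Drawn triple on the left, C7-N4 drops to a double bond once the new ring is written with alternating bonds. C3-C1, drawn triple in the alkyne, drops to a double bond in the same way. N4-N6 stays on as the link between the two nitrogens of the new ring.

Going round the product: C1, N6, N4, C7, C3, and back to C1, a five-membered ring. No hydrogen moves: N6, C7 and C3 each keep theirs, and C1 keeps the pyridine ring. In the product the pyridine ring therefore sits on the carbon next to the nitrogen that bears hydrogen, with a single bond between the two rings. The formal charges of the chain are gone from the drawn product, and nothing leaves: every atom of both partners ends up in the one molecule. At the saddle point the reacting atoms form a ring of five atoms.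

Counted from the complex of the two partners, the energies are electronic, at B3LYP-D3(BJ)/def2-SVP in the gas phase; how far a bond has come is measured by the share made of its change in Wiberg bond order from end to end of the path. The step has a barrier of 14.0 kcal/mol and a reaction energy of -106.5 kcal/mol. The saddle point in numbers: C7-C3 2.35 Å (bond order 0.25) and N6-C1 2.36 Å (bond order 0.20). At the saddle point the two forming bonds have come 17% of their way on the mean; its class, 149 steps computed alike, has a median of 15%, with eight of ten from 13% to 17%: this step lies at the upper edge of that span, within a point of its end. Halved at the median of their reaction energies, -107.9 kcal/mol, these steps show a median of 14% at the saddle points of the more downhill half and of 16% in the other half: 2 points apart, the more downhill half the less far along, but step by step the tie is weak (a correlation of +0.44 between reaction energy and progress; under +0.50): in this class the two halves do not part clearly; this step is of the less downhill half. Beside two other classes computed alike, from the most downhill on, each with its median reaction energy and the median of how far the bonds have come at its saddle points: this step's own class, 149 steps: -107.9 kcal/mol, 15%; 43 steps of the kind a retro-Diels-Alder loss of an alkene from a bicyclooctadiene to an arene: -10.3 kcal/mol, 50%; 44 steps of the kind a loss of carbon dioxide from a 1,3,4-oxathiazol-2-one to a nitrile sulfide: +8.6 kcal/mol, 62%. In this step's class the bonds have come within 2 points of the class's median in eight of ten or more of the steps: so much to allow for on a next step of the class.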